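Let us put both partners on the whiteboard and begin with what the two paths share. The three-atom partner is `Cl[C:4]#[N+:5][N-:9]c1ccccc1`: a chlorine sits on C4, C4 is drawn with a triple bond to N5, N5 carries the formal positive charge, and N9, with the formal negative charge, carries the phenyl ring. The other partner is propene, `C[CH:7]=[CH2:8]`, where C7 bears the methyl group and C8 is the methylene end. In either path the two ends of the three-atom unit, C4 and N9, each take one carbon of the alkene, and the product is a ring of five atoms with the chlorine still on C4 and the phenyl group still on N9.

The fork lies in how propene is turned. On the substituted carbon at carbon path we write `Cl[C:4]#[N+:5][N-:9]c1ccccc1.C[CH:7]=[CH2:8]>>C[C@H:7]1[C:4](Cl)=[N:5][N:9](c2ccccc2)[CH2:8]1`. Here C4-C7 forms and N9-C8 forms, C4-N5 drops to a double bond, and C7-C8 drops to a single bond; the methyl-bearing carbon ends up next to the chlorinated carbon in `C[C@@H]1CN(c2ccccc2)N=C1Cl`. On the substituted carbon at nitrogen path we write `Cl[C:4]#[N+:5][N-:9]c1ccccc1.C[CH:7]=[CH2:8]>>C[C@H:7]1[N:9](c2ccccc2)[N:5]=[C:4](Cl)[CH2:8]1`. Here C4-C8 forms and N9-C7 forms, C4-N5 drops to a double bond, and C8-C7 drops to a single bond; the methyl-bearing carbon now ends up next to the nitrogen that holds the phenyl ring, in `C[C@@H]1CC(Cl)=NN1c1ccccc1`. On this path the reacting atoms form a ring of five atoms at the transition state.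

What is open? How evenly do the bond changes go at each saddle point? Where along the way does each saddle point lie? How is the charge spread over the two alkene carbons? How high is each barrier, and how far apart are the two?

Before we touch the electronic structure, a word on bookkeeping: the charges are IAO charges and the bond orders are of Wiberg's kind, in the IAO basis, at B3LYP-D3(BJ)/def2-SVP. We begin with what the saddle points have in common: the two paths are about the same in the mean share of their change in bond order that the two forming bonds have made, the charge on C4 and the charge on N9, all at the transition state. On position, the transition state is early in both paths.

Now to what sets them apart. On the evenness of the bond changes, the synchronicity at the transition state of the substituted carbon at carbon path, 0.89, is larger than that at the transition state of the substituted carbon at nitrogen path, 0.83. Next we look at the alkene carbons. The calculation finds a charge of -0.11 e on C7 at the transition state of the substituted carbon at carbon path and a charge of -0.29 e on C8. Turning propene round, the saddle point has a charge of -0.10 e on C7 at the transition state of the substituted carbon at nitrogen path and a charge of -0.30 e on C8.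

Now the energies, and a convention for them: unless something else is named, an energy here is an electronic energy at ωB97M-V/def2-TZVP on geometries from B3LYP-D3(BJ)/def2-SVP in the gas phase, and a barrier is counted from the separated molecules. For the heights of the two saddle points, the computed result is that the barrier in electronic energy above the separated molecules at ωB97M-V/def2-TZVP//B3LYP-D3(BJ)/def2-SVP in the gas phase on the substituted carbon at carbon path, 4.2 kcal/mol, and that on the substituted carbon at nitrogen path, 3.4 kcal/mol, are about the same. For the products, the reaction energy in electronic energy between the separate, relaxed molecules of the two sides at ωB97M-V/def2-TZVP//B3LYP-D3(BJ)/def2-SVP in the gas phase on the substituted carbon at carbon path, -76.4 kcal/mol, and that on the substituted carbon at nitrogen path, -77.1 kcal/mol, are about the same.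

We also ask what the geometry's own method makes of the same two heights. There, the barrier in electronic energy above the separated molecules at B3LYP-D3(BJ)/def2-SVP in the gas phase on the substituted carbon at carbon path, 0.2 kcal/mol, and that on the substituted carbon at nitrogen path, -0.7 kcal/mol, are about the same.

That leaves the gap and the verdict. In the calculation, the barrier in electronic energy above the separated molecules at ωB97M-V/def2-TZVP//B3LYP-D3(BJ)/def2-SVP in the gas phase of the substituted carbon at nitrogen path and that of the substituted carbon at carbon path lie 0.8 kcal/mol apart, which counts as about the same. On the question of regiochemistry, the substituted carbon at nitrogen path and the substituted carbon at carbon path lie too close to name a winner.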